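`c1ccc([C@H:8]2[C:7](c3ncco3)=[CH:5][CH2:1][N:4]=[N:2]2)cc1`

A phenyl group sits on C8 and an oxazole ring sits on the neighbouring C7, joined through the oxazole carbon that lies between its nitrogen and its oxygen: `c1ccc([C@H:8]2[C:7](c3ncco3)=[CH:5][CH2:1][N:4]=[N:2]2)cc1>>c1ccc(/[CH:8]=[C:7](\c2ncco2)[CH:5]=[CH2:1])cc1.[N:2]#[N:4]`. The step drawn here, read from left to right, is a retro-Diels-Alder loss of dinitrogen from a 3,6-dihydropyridazine to a diene. Read around the six-membered ring of the reactant, the atoms are N2, N4, C1, C5, C7 and C8. The ring holds two double bonds, N4-N2 and C7-C5. C8 is a stereocentre as drawn and bears one hydrogen, the phenyl group, C7 and N2. C7 carries no hydrogen; its three neighbours are C8, C5 and the oxazole carbon. C5 bears one hydrogen and no other substituent. C1 is a methylene carbon with two hydrogens, bonded to C5 and N4. The two nitrogens carry no hydrogen and no substituent, and each has one carbon neighbour in the ring: N2 is bonded to C8, and N4 to C1. Two bonds break in this step, C8-N2 and C1-N4, and no bond forms between atoms that were unbonded in the reactant. N2 and N4 leave the ring as dinitrogen, `[N:2]#[N:4]`, in which N4-N2 is a triple bond. The six-membered ring is gone from the organic product, the open-chain diene `[CH2:1]=[CH:5]/[C:7](=[CH:8]/c1ccccc1)c1ncco1`. In this diene, C8-C7 rises to a double bond, C5-C1 rises to a double bond, and C7-C5 drops to a single bond. C8 now bears the phenyl group and one hydrogen, C7 keeps the oxazole ring, and C1 is a terminal methylene end.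

Counted from the reactant at its lowest located minimum; in this class one molecule passes through the saddle point; all at B3LYP-D3(BJ)/def2-SVP in the gas phase, the geometries and harmonic frequencies too. Vibrations keep half a quantum each even at absolute zero: the zero-point energy; its change on the way to the saddle point goes into the barrier. The barrier goes from 10.5 kcal/mol in electronic energy to 8.2 kcal/mol with zero-point energy: by -2.3 kcal/mol. Four in five of 337 counted reactions of the class show a correction from -2.0 kcal/mol to -1.6 kcal/mol, median -1.8 kcal/mol. For a further reaction of the class: its electronic barrier less 1.8 kcal/mol, margin 0.2 kcal/mol: enough in at least four of five counted reactions. What the median correction gives here, 8.7 kcal/mol, misses the computed 8.2 kcal/mol by 0.5 kcal/mol: outside the margin.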